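Look at what sits where in `F/[CH:4]=[CH:9]/[CH:8]=[CH2:7].FC(F)[CH:2]=[O:3]>>FC(F)[C@H:2]1[CH2:7][CH:8]=[CH:9][C@@H:4](F)[O:3]1`: C4 carries a fluorine, C7 is a methylene end, C2 carries a difluoromethyl group, and O3 is the carbonyl oxygen on C2. You can read off that two bonds must form, C7-C2 and C4-O3, and that the product holds a six-membered ring containing O3. C8-C9 rises to a double bond, while C7-C8, C9-C4 and C2-O3 each drop to a single bond. The step drawn here, read from left to right, is a hetero-Diels-Alder reaction of a diene with a heterodienophile. The transition state here is the endo one, with the difluoromethyl group as reference.

What barrier would you expect from these structures? The forecaster reasoned that the difluoromethyl group would make C2 quite electrophilic and lower the climb against an unsubstituted aldehyde. It also judged that addition across a carbonyl should cost somewhat more than addition to an activated carbon-carbon dienophile. And the energy of the whole step? The forecaster thought the strong carbon-oxygen pi bond would make the reaction less exothermic than an all-carbon case. It reasoned that fluorine and ring oxygen together on C4 should win some of that back through lone-pair donation.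

So how high is the climb? What follows is electronic energy at ωB97M-V/def2-TZVP on geometries from B3LYP-D3(BJ)/def2-SVP in the gas phase, with each barrier counted from the separated molecules, wherever nothing else is named. The calculation gives a barrier of 15.8 kcal/mol in electronic energy above the separated molecules at ωB97M-V/def2-TZVP//B3LYP-D3(BJ)/def2-SVP in the gas phase. The blind forecast of 21.0 kcal/mol for the barrier in electronic energy above the separated molecules at ωB97M-V/def2-TZVP//B3LYP-D3(BJ)/def2-SVP in the gas phase was 5.2 kcal/mol too high.

Is that the only number you could quote for this saddle point? Go through the kinds of energy, one at a time. The next rung is a barrier of 18.0 kcal/mol in electronic energy with zero-point energy above the separated molecules at ωB97M-V/def2-TZVP//B3LYP-D3(BJ)/def2-SVP in the gas phase. The enthalpy of activation is the enthalpy difference between the saddle point and the starting molecules, which covers the electronic energy, the zero-point energy, the thermal energy of motion and the pressure-volume term. For this step you find a barrier of 16.9 kcal/mol in enthalpy above the separated molecules at ωB97M-V/def2-TZVP//B3LYP-D3(BJ)/def2-SVP in the gas phase. Then comes a barrier of 31.6 kcal/mol in free energy (harmonic, 1 atm) above the separated molecules at ωB97M-V/def2-TZVP//B3LYP-D3(BJ)/def2-SVP in the gas phase. Treat the low modes differently and you have a barrier of 31.9 kcal/mol in free energy (low modes after Grimme, 1 atm) above the separated molecules at ωB97M-V/def2-TZVP//B3LYP-D3(BJ)/def2-SVP in the gas phase. Switch the standard state and you arrive at a barrier of 29.7 kcal/mol in free energy (harmonic, 1 M) above the separated molecules at ωB97M-V/def2-TZVP//B3LYP-D3(BJ)/def2-SVP in the gas phase. The low-mode counterpart is a barrier of 30.0 kcal/mol in free energy (low modes after Grimme, 1 M) above the separated molecules at ωB97M-V/def2-TZVP//B3LYP-D3(BJ)/def2-SVP in the gas phase.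

Now keep the geometries and change the method. One set of structures, the saddle point and the minima on both sides as optimised at B3LYP-D3(BJ)/def2-SVP, gives a barrier in electronic energy above the separated molecules in the gas phase of 9.5 kcal/mol at B3LYP-D3(BJ)/def2-SVP, 14.6 kcal/mol at B3LYP-D3(BJ)/def2-TZVP, 13.8 kcal/mol at M06-2X/6-311+G(d,p), 15.9 kcal/mol at ωB97X-D/6-311+G(d,p) and 15.8 kcal/mol at ωB97M-V/def2-TZVP. What does each shift come to? Set against B3LYP-D3(BJ)/def2-SVP, B3LYP-D3(BJ)/def2-TZVP//B3LYP-D3(BJ)/def2-SVP raises the barrier, counted from the separated molecules, by 5.1 kcal/mol; both barriers are in electronic energy in the gas phase. Next, set against B3LYP-D3(BJ)/def2-SVP, M06-2X/6-311+G(d,p)//B3LYP-D3(BJ)/def2-SVP raises the barrier, counted from the separated molecules, by 4.3 kcal/mol; both barriers are in electronic energy in the gas phase. Then, set against B3LYP-D3(BJ)/def2-SVP, ωB97X-D/6-311+G(d,p)//B3LYP-D3(BJ)/def2-SVP raises the barrier, counted from the separated molecules, by 6.4 kcal/mol; both barriers are in electronic energy in the gas phase.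

Where does the step lead? The path ends with a reaction energy that comes to -40.2 kcal/mol in electronic energy between the minima at the two ends of the path at ωB97M-V/def2-TZVP//B3LYP-D3(BJ)/def2-SVP in the gas phase. The geometry's own method gives a reaction energy that comes to -37.6 kcal/mol in electronic energy between the minima at the two ends of the path at B3LYP-D3(BJ)/def2-SVP in the gas phase. The two sides show a reaction energy that comes to -41.1 kcal/mol in electronic energy between the separate, relaxed molecules of the two sides at ωB97M-V/def2-TZVP//B3LYP-D3(BJ)/def2-SVP in the gas phase. The blind forecast of -30.0 kcal/mol for the reaction energy in electronic energy between the separate, relaxed molecules of the two sides at ωB97M-V/def2-TZVP//B3LYP-D3(BJ)/def2-SVP in the gas phase was 11.1 kcal/mol too high.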